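`COC(=O)[C:7](S(C)(=O)=O)=[N+:2]=[N-:9].FC[C:3]#[CH:1]>>COC(=O)[C@@:7]1(S(C)(=O)=O)[N:2]=[N:9][C:3](CF)=[CH:1]1`

`COC(=O)[C:7](S(C)(=O)=O)=[N+:2]=[N-:9].FC(F)(F)C[C:3]#[CH:1]>>COC(=O)[C@@:7]1(S(C)(=O)=O)[N:2]=[N:9][C:3](CC(F)(F)F)=[CH:1]1`

The two reactions drawn here belong to one class: read from left to right, each is a 1,3-dipolar cycloaddition of a diazo compound to an alkyne.

The two structures differ at one place: the fluoro member has a fluorine atom on the methylene carbon of its alkyne, and the trifluoromethyl member has a trifluoromethyl group on that methylene carbon. The diazo compound is common to both. Its diazo carbon, C7, bears a methyl ester group and a methylsulfonyl group and is joined through N2 to the terminal nitrogen N9. N2 carries the formal positive charge and N9 the formal negative charge. The partner in each reaction is a terminal alkyne, with C1 as the end carbon, holding one hydrogen, and C3 as the inner carbon, holding the methylene carbon. C3 gains a bond in the reaction, and the changed group stands on its neighbour, so that group sits one atom away from a reacting carbon.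

Two bonds form in each reaction: C7-C1 and N9-C3. As drawn, no bond breaks. C7-N2 drops to a single bond, and C1-C3 goes from a triple to a double bond. Each product is an uncharged ring of five atoms, running C7, N2, N9, C3, C1, with a double bond between N2 and N9. C7 is a ring carbon with four single bonds and keeps the ester and methylsulfonyl groups. C3 keeps the methylene carbon with the fluorine atom in the fluoro member's product and with the trifluoromethyl group in the trifluoromethyl member's product.

The barriers are given in electronic energy, all of them at B3LYP-D3(BJ)/def2-SVP; either member's barrier starts from the separated molecules; one set of geometries, from the gas phase, serves both media; no lower barrier is named where the two lie within 1.0 kcal/mol.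

The fluoro member comes to a barrier of 13.2 kcal/mol in the gas phase, the trifluoromethyl member to one of 14.7 kcal/mol: the fluoro member has the lower barrier, by 1.5 kcal/mol.

The fluoro member's barrier stands at 14.6 kcal/mol and the trifluoromethyl member's at 16.1 kcal/mol in a conductor-like polarizable continuum model of toluene; between the two lies a gap of 1.5 kcal/mol, the fluoro member being the lower.

The barriers move by +1.4 kcal/mol for the fluoro member and by +1.4 kcal/mol for the trifluoromethyl member between the gas phase and the conductor-like model of toluene; the gap, the trifluoromethyl member's barrier less the fluoro member's, stays at +1.5 kcal/mol: unchanged to the tenth.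

With 326 pairs of 312 reactions of this class counted, a single barrier moves by a median of 0.9 kcal/mol, the gap of a pair by a median of 0.3 kcal/mol, signs left aside; eight of ten gaps stay within 0.7 kcal/mol; counted over the 225 pairs whose gap is called in the gas phase: the same order in the conductor-like model of toluene in 211, the other order in none, too close to call in 14; this pair is among those counted.

As for a further pair of this class, the gap in the conductor-like model of toluene is usually found within 0.7 kcal/mol of the gap in the gas phase; a single barrier is another matter: its median move, 0.9 kcal/mol, is at least twice the gap's, 0.3 kcal/mol; how true the continuum model is lies outside these numbers.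

With 0.0 kcal/mol, the move of this pair's gap lies within the allowance of 0.7 kcal/mol; the pair's order holds: the fluoro member has the lower barrier in the gas phase and in the conductor-like model of toluene.

How often such an estimate holds was counted on some computed cases of the class; for further cases it may hold less often.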